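Let us start with what stands on the board, and take our time over the groups. Here is the step as drawn: `C[N-:6][N+:8]#[C:7]C(F)(F)F.c1coc(C[C:2]#[CH:5])n1>>C[n:6]1[n:8][c:7](C(F)(F)F)[c:2](Cc2ncco2)[cH:5]1`. On the left partner we have a chain of three atoms, N6, N8 and C7. N6 carries a methyl group and the formal negative charge. N8 carries the formal positive charge and is joined to C7 by a triple bond. C7 carries the trifluoromethyl group. The other partner is a terminal alkyne, with a triple bond between C2 and C5. C5 carries its hydrogen, and C2 carries a methylene group. That methylene group links the alkyne to a five-membered ring holding one oxygen and one nitrogen, and this ring stands at a remove from the reacting atoms.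

As drawn, from left to right, this step is a 1,3-dipolar cycloaddition of a nitrile imine to an alkyne.

Two bonds form, C7-C2 and N6-C5. The product as drawn holds a new five-membered ring with two nitrogens and three carbons. Its atoms are N6, N8, C7, C2 and C5. The methyl group stays on N6, the trifluoromethyl group stays on C7, the methylene group stays on C2, and C5 keeps its hydrogen. The right-hand side of the board shows no triple bond at all.

We need two conventions for the walk along the path. To begin with, unless the sentence names something else, read every energy as electronic energy at B3LYP-D3(BJ)/def2-SVP in the gas phase and every barrier as measured from the complex of the two partners. Also, the bond orders are of Wiberg's kind, in the IAO basis.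

Now we walk, with our eyes on the pairs C7 and C2, N6 and C5. Where does the transition state lie? 21% of the stretch of the path in which the bonds change lies before the transition state. We put a finger on C7-C2 and N6-C5: at 21% of the stretch of the path in which the bonds change, the electronic energy at B3LYP-D3(BJ)/def2-SVP in the gas phase is 9.7 kcal/mol above the complex of the two partners, with C7-C2 at 2.35 Å (bond order 0.21), N6-C5 at 2.45 Å (0.18).

How high is the transition state? The climb comes out as a barrier of 9.7 kcal/mol at B3LYP-D3(BJ)/def2-SVP in the gas phase, in electronic energy, above the complex of the two partners, and beside it stands a barrier of 12.2 kcal/mol at ωB97M-V/def2-TZVP//B3LYP-D3(BJ)/def2-SVP in the gas phase, in electronic energy, above the complex of the two partners.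

How far have the bond changes come at the transition state? Judged by how far the bond changes have come at the transition state, 15% on average (under 40% early, over 60% late), the transition state is early; the per cent of the stretch says where it lies on the way, which is another measure.

The path runs in one stage. Then we stay with C7-C2 and N6-C5 once more: at 51% of the stretch of the path in which the bonds change, the electronic energy at B3LYP-D3(BJ)/def2-SVP in the gas phase is 7.4 kcal/mol below the complex of the two partners, with C7-C2 at 1.93 Å (bond order 0.70), N6-C5 at 2.10 Å (0.60).

At 51% of that stretch the path is not yet at its end: the energy there lies 104.4 kcal/mol above the minimum at the product end of the path. The calculation gives a reaction energy of -111.8 kcal/mol at B3LYP-D3(BJ)/def2-SVP in the gas phase, in electronic energy, between the minima at the two ends of the path.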